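`Clc1cccc([N:3]=[N+:2]=[N-:8])c1.C[C:5]1=[CH:7]C1`

I start with the ring in which the bonds change: N3, N2, N8, C5 and C7, five atoms at the saddle point. The azide is `Clc1cccc([N:3]=[N+:2]=[N-:8])c1`. The cyclopropene is `C[C:5]1=[CH:7]C1`. N3 carries the chlorophenyl group. C5 carries the methyl group. I pair the ends. N3-C7 forms. N8-C5 forms. C7-C5 and N3-N2 each drop to a single bond, as the drawing of `C[C@@:5]12C[C@@H:7]1[N:3](c1cccc(Cl)c1)[N:2]=[N:8]2` has it. The small carbon ring stays, now joined to a new ring that holds the three nitrogens.

How high is the saddle point? And which of several numbers do I mean by that? I fix a convention: unless something else is named, an energy here is an electronic energy at ωB97M-V/def2-TZVP on geometries from B3LYP-D3(BJ)/def2-SVP in the gas phase, and a barrier is counted from the separated molecules. On those terms the calculation gives a 15.7 kcal/mol barrier in electronic energy above the separated molecules at ωB97M-V/def2-TZVP//B3LYP-D3(BJ)/def2-SVP in the gas phase.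

Now I change the kind of energy, one move at a time. Zero-point energy comes in, and I get a 16.5 kcal/mol barrier in electronic energy with zero-point energy above the separated molecules at ωB97M-V/def2-TZVP//B3LYP-D3(BJ)/def2-SVP in the gas phase. The enthalpy stands next, as a 16.1 kcal/mol barrier in enthalpy above the separated molecules at ωB97M-V/def2-TZVP//B3LYP-D3(BJ)/def2-SVP in the gas phase. One move on, the computed value is a 28.5 kcal/mol barrier in free energy (harmonic, 1 atm) above the separated molecules at ωB97M-V/def2-TZVP//B3LYP-D3(BJ)/def2-SVP in the gas phase. The free energy of activation is the free energy of the transition state minus that of the starting molecules, thermal and entropy terms included, and it is the quantity that enters a rate constant. What do the low modes do? With them treated differently I find a 29.5 kcal/mol barrier in free energy (low modes after Grimme, 1 atm) above the separated molecules at ωB97M-V/def2-TZVP//B3LYP-D3(BJ)/def2-SVP in the gas phase. What does the standard state do? The harmonic value becomes a 26.6 kcal/mol barrier in free energy (harmonic, 1 M) above the separated molecules at ωB97M-V/def2-TZVP//B3LYP-D3(BJ)/def2-SVP in the gas phase.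

Next I keep the geometries and change the level. With the saddle point and the minima on both sides kept as optimised at B3LYP-D3(BJ)/def2-SVP, the barrier in electronic energy above the separated molecules in the gas phase comes to 10.0 kcal/mol at B3LYP-D3(BJ)/def2-SVP, 15.2 kcal/mol at B3LYP/6-31G(d), 13.0 kcal/mol at PBE0-D3(BJ)/def2-TZVP, 17.5 kcal/mol at ωB97X-D/def2-TZVP and 15.7 kcal/mol at ωB97M-V/def2-TZVP. Against the geometry's own level I note one shift: set against B3LYP-D3(BJ)/def2-SVP, ωB97X-D/def2-TZVP//B3LYP-D3(BJ)/def2-SVP raises the barrier, counted from the separated molecules, by 7.5 kcal/mol, both in electronic energy in the gas phase.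

The medium is the remaining item. Going from the gas phase to a conductor-like polarizable continuum model of acetonitrile at B3LYP-D3(BJ)/def2-SVP, in electronic energy, raises the barrier, counted from the separated molecules, by 1.1 kcal/mol. With the other model of that solvent, going from the gas phase to the SMD (solvation model based on density) continuum model of acetonitrile at B3LYP-D3(BJ)/def2-SVP, in electronic energy, moves the barrier, counted from the separated molecules, by 0.4 kcal/mol, which counts as about the same. For toluene, going from the gas phase to the SMD (solvation model based on density) continuum model of toluene at B3LYP-D3(BJ)/def2-SVP, in electronic energy, moves the barrier, counted from the separated molecules, by 0.1 kcal/mol, which counts as about the same.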